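Notes on one step, for later use. Start at the reactant end, where every bond still stands as drawn: two separate molecules, `Fc1cccc([C:9]#[N+:5][O-:3])c1` and `CO[C:7]#[C:2]C`. The whole change, with labels on the reacting atoms, is `Fc1cccc([C:9]#[N+:5][O-:3])c1.CO[C:7]#[C:2]C>>CO[c:7]1[c:9](-c2cccc(F)c2)[n:5][o:3][c:2]1C`. As drawn, from left to right, this step is a 1,3-dipolar cycloaddition of a nitrile oxide to an alkyne.

Reading the structures. In the nitrile oxide, C9 carries the fluorinated benzene ring, with the fluorine meta to the point of attachment. C9 is triple-bonded to N5. N5 carries the formal plus charge and is joined to O3, which carries the formal minus charge. In the alkyne, C7 and C2 are joined by the triple bond; C7 carries the methoxy group and C2 carries the methyl group.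

Now the product side. A five-membered ring runs from C9 through N5, O3, C2 and C7 and back to C9. The fluorinated benzene ring hangs on C9, the methoxy group on C7 and the methyl group on C2. The product is drawn with no formal charges. Two new bonds close the ring: C9-C7 and O3-C2. C9-N5 and C7-C2 are drawn triple at the reactant end and are ring bonds in the product. No bond of the fluorinated ring changes in the drawing.

Conventions for everything below: the level is B3LYP-D3(BJ)/def2-SVP in the gas phase, the energies are given in electronic energy and a barrier is counted from the complex of the two partners, unless something else is named. Also, by bond order is meant the Wiberg bond order in the IAO basis.

Now along the path. The atoms to look at are C9 and C7, and O3 and C2, the pairs that are bonded in the product. 2% of the way along the stretch of the path in which the bonds change, the electronic energy at B3LYP-D3(BJ)/def2-SVP in the gas phase lies 15.0 kcal/mol above the complex of the two partners; C9-C7 measures 2.51 Å (bond order 0.07), O3-C2 measures 2.56 Å (0.05).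

Where does the transition state lie? 23% of the stretch of the path in which the bonds change lies before the transition state. And how far have the forming bonds changed at that point? At the transition state the two forming bonds stand, on average, at 19% of their change in bond order; under 40% counts as early and over 60% as late, so it is early; the per cent of the stretch measures something else, the place on the way.

How high is the barrier? The calculation has a barrier that comes to 19.3 kcal/mol above the complex of the two partners, in electronic energy at B3LYP-D3(BJ)/def2-SVP in the gas phase. Beside it stands a barrier that comes to 21.3 kcal/mol above the complex of the two partners, in electronic energy at ωB97M-V/def2-TZVP//B3LYP-D3(BJ)/def2-SVP in the gas phase. Along the path the bonds change in one stage.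

Past the transition state, the pairs to look at again are C9 with C7 and O3 with C2. 73% of the way along the stretch of the path in which the bonds change, the electronic energy at B3LYP-D3(BJ)/def2-SVP in the gas phase lies 25.6 kcal/mol below the complex of the two partners; C9-C7 measures 1.64 Å (bond order 0.96), O3-C2 measures 1.82 Å (0.76). The point at 73% of that stretch is not the path's end: its energy stands 50.0 kcal/mol above the minimum at the product end of the path. Over the path as a whole there is a reaction energy that comes to -75.6 kcal/mol between the minima at the two ends of the path, in electronic energy at B3LYP-D3(BJ)/def2-SVP in the gas phase.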